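The structures of `N#Cc1ccc([N:9]=[N+:1]=[N-:8])cc1.C/[CH:5]=[CH:7]/C=O>>C[C@H:5]1[N:8]=[N:1][N:9](c2ccc(C#N)cc2)[C@@H:7]1C=O` place a para-cyanophenyl group on N9, at one end of the azide chain, a methyl group on C5 and a formyl group on C7. As drawn, from left to right, this step is a 1,3-dipolar cycloaddition of an azide to an alkene. On the left stand two separate molecules. The first, `N#Cc1ccc([N:9]=[N+:1]=[N-:8])cc1`, is para-cyanophenyl azide, an unbranched chain of three nitrogen atoms, N9, N1 and N8, attached to the benzene ring through N9; N1 is drawn with a formal positive charge and N8 with a formal negative charge. The second, `C/[CH:5]=[CH:7]/C=O`, is crotonaldehyde, in which a double bond drawn trans joins C5 and C7. On the right stands one molecule, `C[C@H:5]1[N:8]=[N:1][N:9](c2ccc(C#N)cc2)[C@@H:7]1C=O`, with a ring of five atoms made up of C5, N8, N1, N9 and C7, and it carries no formal charge. No atom is lost between the two sides: every atom of both starting molecules is found in this product. Two new bonds close the ring. N9-C7 forms between the nitrogen that bears the aryl group and the carbon that bears the formyl group, and N8-C5 forms between the terminal nitrogen of the chain and the carbon that bears the methyl group. C7-C5 drops to a single bond. N9-N1, drawn double on the left, drops to a single bond. On the right C5 and C7 are stereocentres, each drawn with a defined configuration. Energies, geometries and harmonic frequencies alike come from B3LYP-D3(BJ)/def2-SVP, gas phase; the class is one in which two molecules become one; the two reaction energies told here are taken between the separate, relaxed molecules of the two sides, as the product side's energy less the reactant side's. A correction of +3.7 kcal/mol leads from this step's reaction energy of -23.6 kcal/mol in electronic energy to -19.9 kcal/mol with zero-point energy. The correction is a change in zero-point energy, the energy that every vibration keeps even at absolute zero: one molecule made from two has more vibrations than the two had together. Taking every class together, over 22,029 computed steps in which two molecules become one, none larger than 28 non-hydrogen atoms, the corrections centre on a median of +4.5 kcal/mol, with four in five between +3.4 kcal/mol and +5.6 kcal/mol; a step of an unknown class can go by this: add 4.5 kcal/mol to its electronic reaction energy, give or take 1.1 kcal/mol. That count is mostly of cycloadditions, though, and a whole class of any kind can lie outside its margin. Set apart as this class, 636 counted steps show a median correction of +4.0 kcal/mol, with +3.6 kcal/mol to +4.5 kcal/mol for four in five; this step's own correction lies inside that range. On a further step of the class the estimate of the reaction energy with zero-point energy is its electronic reaction energy plus 4.0 kcal/mol, give or take 0.5 kcal/mol, as far as that range reaches from the median; what the margin covers is the correction's spread, not the error of a reaction energy. For this step the count of molecules alone leads to -19.1 kcal/mol, the calculation to -19.9 kcal/mol: a gap of 0.8 kcal/mol, inside the count's margin of 1.1 kcal/mol. Worked with the class's median, -23.6 kcal/mol plus 4.0 kcal/mol comes to -19.6 kcal/mol, 0.3 kcal/mol from the computed -19.9 kcal/mol, inside the class's margin of 0.5 kcal/mol; the nearer estimate is the class's.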